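The question is which bonds change in the step `CC(C)(C)[C@@H:2]1[CH:8]=[CH:1][CH2:5][N:7]=[N:4]1>>CC(C)(C)/[CH:2]=[CH:8]/[CH:1]=[CH2:5].[N:7]#[N:4]`, and how high its barrier stands.

A tert-butyl group sits on C2, next to N4 and C8, and C2 also carries one hydrogen, which makes it the one stereocentre of the molecule. C5, next to N7, is a methylene carbon with two hydrogens and no other group. C8 and C1 carry one hydrogen each, and N7 and N4 carry nothing beyond their ring bonds. As drawn, from left to right, this step is a retro-Diels-Alder loss of dinitrogen from a 3,6-dihydropyridazine to a diene.

The reactant `CC(C)(C)[C@@H:2]1[CH:8]=[CH:1][CH2:5][N:7]=[N:4]1` is a six-membered ring of four carbons and two nitrogens. Going round it, the atoms run C2, C8, C1, C5, N7, N4 and back to C2. It holds two double bonds, C8-C1 between carbons and N7-N4 between nitrogens, and its four other ring bonds are single. The left side of the reaction shows this one molecule and no other reagent. No bond of the tert-butyl group stands among those that change.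

Two bonds break: C2-N4 and C5-N7, the two ring bonds from carbon to nitrogen. C2-C8 rises to a double bond, and C1-C5 rises to a double bond. C8-C1 drops to a single bond, and N7-N4 rises to a triple bond. Two molecules leave the step: the open-chain diene `[CH2:5]=[CH:1]/[CH:8]=[CH:2]/C(C)(C)C` and dinitrogen `N#N`. In the diene, C2 is no longer a stereocentre, its tert-butyl group stands trans to C1 across the new double bond, and C5 is a terminal methylene carbon.

Counted from the reactant at its lowest located minimum: electronic energies, gas phase, geometries from B3LYP-D3(BJ)/def2-SVP throughout. Between B3LYP/def2-SVP and B3LYP-D3(BJ)/def2-SVP this step's barrier moves by +0.3 kcal/mol: from 8.7 kcal/mol to 9.0 kcal/mol. The class's own record, 326 steps computed alike: a median move of -0.2 kcal/mol, eight of ten from -0.8 kcal/mol to +0.4 kcal/mol: this step lies inside that span. A small median move, -0.2 kcal/mol: on a next step of this class computed alike allow for 0.6 kcal/mol around the barrier at B3LYP/def2-SVP with the median added: so near the sum came to the barrier at B3LYP-D3(BJ)/def2-SVP in eight of ten or more of these steps. On this step itself 8.7 kcal/mol with the median added gives 8.5 kcal/mol, 0.5 kcal/mol from the 9.0 kcal/mol at B3LYP-D3(BJ)/def2-SVP: within that allowance.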